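What does the step `c1ccc([N-:2][N+:3]#[CH:6])cc1.[CH2:1]=[O:9]>>c1ccc([N:2]2[N:3]=[CH:6][O:9][CH2:1]2)cc1` build, and which bonds change in it?

Five atoms, C1, N2, N3, C6 and O9, make up the ring in which the bonds change. The step drawn here, read from left to right, is a 1,3-dipolar cycloaddition of a nitrile imine to a carbonyl group. The left side holds two molecules. The nitrile imine `[CH:6]#[N+:3][N-:2]c1ccccc1` is an open chain of three reacting atoms, N2, N3 and C6. N2 carries the formal negative charge and the phenyl group, N3 carries the formal positive charge, and C6 carries one hydrogen and is drawn with a triple bond to N3. Formaldehyde `[CH2:1]=[O:9]` supplies the other two atoms: C1, which bears two hydrogens, is drawn with a double bond to O9. The right side holds one molecule, the neutral five-membered ring `[CH:6]1=[N:3][N:2](c2ccccc2)[CH2:1][O:9]1`. Two bonds are new there: C6-O9 forms between the terminal carbon of the chain and the oxygen, and N2-C1 forms between the phenyl-bearing nitrogen and the carbon of formaldehyde. No link between labelled atoms is gone. C6-N3, triple on the left, is drawn double in the ring, and O9-C1 drops to a single bond. The formal charges on N2 and N3 are gone as well.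

The geometries, the harmonic frequencies and the energies all come from one level, B3LYP-D3(BJ)/def2-SVP in the gas phase; a reaction energy here is the product side's energy less the reactant side's, taken between the separate, relaxed molecules of the two sides; in this class two molecules become one. A correction of +6.3 kcal/mol leads from this step's reaction energy of -55.3 kcal/mol in electronic energy to -49.0 kcal/mol with zero-point energy. Zero-point energy is what vibrations hold even at absolute zero; one molecule made from two has more vibrations than the two had together. Taking every class together, over 22,029 computed steps in which two molecules become one, none larger than 28 non-hydrogen atoms, the median correction is +4.5 kcal/mol, four in five from +3.4 kcal/mol to +5.6 kcal/mol; for a similar step of a class not counted here: add 4.5 kcal/mol to its electronic reaction energy; margin 1.1 kcal/mol. That count is mostly of cycloadditions, though, and a whole class of any kind can lie outside its margin. Narrowed to this class (67 counted steps) the median correction is +5.2 kcal/mol and four in five fall between +4.2 kcal/mol and +6.3 kcal/mol; this step's own correction lies at the upper end of that range. For a further step of the class: add 5.2 kcal/mol to its electronic reaction energy to obtain the one with zero-point energy; margin 1.1 kcal/mol, that range's farthest reach from its median; the two margins come from how far the corrections scatter; the error of the level itself is in neither. Worked on this step, the rule by the count of molecules gives -50.8 kcal/mol; computed: -49.0 kcal/mol; 1.8 kcal/mol apart, outside the count's margin of 1.1 kcal/mol. With the class known, -55.3 kcal/mol plus 5.2 kcal/mol comes to -50.1 kcal/mol, which leaves 1.1 kcal/mol to the computed -49.0 kcal/mol, inside the class's margin of 1.1 kcal/mol; of the two the class's rule lands nearer.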